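How high is the barrier of the step `C[C:9](C)=[C:4]=O.c1coc([C:7]#[CH:5])c1>>C[C:9]1(C)[C:4](=O)[C:7](c2ccco2)=[CH:5]1`, how long are the two new bonds at its transition state, and what does that transition state look like?

All a forecaster could see were the structures, the bonds that change, the level, the medium and the question asked; it could see no number of the calculation. The step drawn here, read from left to right, is a [2+2] cycloaddition of a ketene with an alkyne to a cyclobutenone. Partner A is `C[C:9](C)=[C:4]=O`, which bears C4 and C9, and partner B is `[CH:5]#[C:7]c1ccco1`, which bears C5 and C7. As drawn, C4 carries the oxygen and is joined to C9 by a double bond, and C9 bears the two methyl groups. C7 bears the furan ring and is joined to C5 by a triple bond, and C5 carries the terminal hydrogen. C9-C5 and C4-C7 form, so a ring closes through C4, C7, C5 and C9. C9-C4 drops to a single bond, and C7-C5 is drawn double in the product. The product is drawn with a four-membered ring.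

The forecaster reasoned that C4 would be the electrophilic carbon and would reach toward the alkyne first. It reasoned that C9 would trail behind and would close the ring only on the way down from the saddle point. The forecaster thought that the two methyl groups would make C9 reluctant to bond early. It thought that the furan ring would polarize the triple bond and that this would lower the barrier compared with a plain alkyne. The forecaster argued that an alkyne would be a poorer partner for a ketene than an alkene and that building the small ring would cost energy. From these opposing arguments the forecaster guessed a value for the barrier in electronic energy. For the geometry the forecaster expected C4-C7 to be largely formed and C9-C5 to be still long at the saddle point. The forecaster concluded that the transition state would be central because one bond would be well developed and the other barely begun and the overall distortion would be intermediate.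

Now the calculation, starting with the height of the step. For the energies, unless something else is named, an energy here is an electronic energy at ωB97M-V/def2-TZVP on geometries from B3LYP-D3(BJ)/def2-SVP in the gas phase, and a barrier is counted from the separated molecules. A first figure is a barrier in electronic energy above the separated molecules at B3LYP-D3(BJ)/def2-SVP in the gas phase that comes to 23.0 kcal/mol. The figure for this answer is a barrier in electronic energy above the separated molecules at ωB97M-V/def2-TZVP//B3LYP-D3(BJ)/def2-SVP in the gas phase that comes to 29.0 kcal/mol. The blind forecast of 31.0 kcal/mol for the barrier in electronic energy above the separated molecules at ωB97M-V/def2-TZVP//B3LYP-D3(BJ)/def2-SVP in the gas phase was 2.0 kcal/mol too high, which counts as a hit. The step as a whole comes with a reaction energy in electronic energy between the separate, relaxed molecules of the two sides at ωB97M-V/def2-TZVP//B3LYP-D3(BJ)/def2-SVP in the gas phase that comes to -46.7 kcal/mol.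

Next comes the price of reaching the saddle point. On deforming each molecule, the electronic distortion energy of partner B at B3LYP-D3(BJ)/def2-SVP in the gas phase, 7.5 kcal/mol, is smaller than that of partner A, 28.6 kcal/mol. The two deformed molecules then meet with an electronic interaction energy of -13.2 kcal/mol between the two distorted partners at the transition state at B3LYP-D3(BJ)/def2-SVP in the gas phase. Among the frontier orbitals, the gap from the HOMO of partner A to the LUMO of partner B at B3LYP-D3(BJ)/def2-SVP, 5.0 eV, is smaller than the gap from the HOMO of partner B to the LUMO of partner A at B3LYP-D3(BJ)/def2-SVP, 5.3 eV.

The geometry of the saddle point answers the question on the bonds. The optimised structure has C4-C7 measuring 1.76 Å at the transition state. The forecast of 1.85 Å for C4-C7 was 0.09 Å too long, which counts as a hit. For the other contact it has C9-C5 measuring 2.76 Å. The forecast of 2.75 Å for C9-C5 was 0.01 Å too short, which counts as a hit. The ring at the far end of the path has C4-C7 measuring 1.50 Å at the product end of the path and C9-C5 measuring 1.54 Å.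

That leaves the look of the transition state, and here electrons come into it. The bond orders are of Wiberg's kind, in the IAO basis and the charges are IAO charges, at B3LYP-D3(BJ)/def2-SVP. Charge moves between the molecules: partner A has taken up 0.18 e of charge at the transition state, and partner B has given up 0.18 e of charge at the transition state. The two new contacts carry a bond order of 0.53 for C4-C7 at the transition state and a bond order of 0.18 for C9-C5. The two old multiple bonds stand with a bond order of 1.44 for C9-C4 and a bond order of 2.19 for C7-C5. Along the path the bonds change in one stage. C4-C7 stands at 53% of its change in bond order at the transition state, and C9-C5 stands at 19% of its change in bond order. On average the two forming bonds stand at 36% of their change in bond order. The blind forecast that the transition state would be central does not hold: this is an early transition state.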